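At the reactant end of the path stand two separate molecules, the diazo compound `CC(C)=[N+]=[N-]` and the thiocarbonyl compound `S=C(c1ccccc1)c1ccccc1`. With labels on the reacting atoms, the step as drawn is `C[C:5](C)=[N+:6]=[N-:3].c1ccc([C:2](c2ccccc2)=[S:4])cc1>>C[C:5]1(C)[N:6]=[N:3][C:2](c2ccccc2)(c2ccccc2)[S:4]1`. As drawn, from left to right, this step is a 1,3-dipolar cycloaddition of a diazo compound to a thiocarbonyl group. The other way round in which these two partners could join is not computed here, so this calculation says nothing on which way round is preferred.

In the diazo compound, C5 carries two methyl groups and a double bond to N6, and N6 carries a double bond to the terminal N3. N6 bears the formal positive charge and N3 the formal negative charge. In the other molecule, C2 carries two phenyl groups and a double bond to S4. At this end of the path, the drawing shows no bond between C5 and S4 and none between N3 and C2.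

Reading across the arrow, two bonds form, C5-S4 and N3-C2. The chain of three atoms C5, N6 and N3 thus attaches at both of its ends to the two atoms of the thiocarbonyl group. C5-N6 drops to a single bond, and S4-C2 drops to a single bond. In the drawn product, C5 is bonded to two methyl carbons, N6 and S4, and C2 is bonded to two phenyl carbons, N3 and S4, so S4 links the two carbon atoms. The drawn product holds a five-membered ring of two carbon atoms, two nitrogen atoms and one sulfur atom, with a double bond between its two nitrogen atoms. The methyl groups and the phenyl groups stay where they are drawn.

Energies and bond orders now come into the account. What follows is electronic energy at B3LYP-D3(BJ)/def2-SVP in the gas phase wherever nothing else is named, with each barrier counted from the complex of the two partners. Bond orders are Wiberg bond orders in the IAO basis and charges are IAO charges. The path has a single stage.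

Where on the path does the transition state lie? The transition state lies at 49% of the stretch of the path in which the bonds change. How high is the barrier? The calculation gives a barrier of 6.0 kcal/mol in electronic energy above the complex of the two partners at B3LYP-D3(BJ)/def2-SVP in the gas phase. A second calculation on the same geometry gives a barrier of 6.1 kcal/mol in electronic energy above the complex of the two partners at ωB97M-V/def2-TZVP//B3LYP-D3(BJ)/def2-SVP in the gas phase. How far have the bond changes come at the transition state? Judged by how far the bond changes have come at the transition state, 33% on average (under 40% early, over 60% late), the transition state is early; the per cent of the stretch says where it lies on the way, which is another measure.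

The atoms to look at are C5 and S4 on one side of the forming ring, and N3 and C2 on the other. 50% into the stretch of the path in which the bonds change, the electronic energy at B3LYP-D3(BJ)/def2-SVP in the gas phase stands at 6.0 kcal/mol above the complex of the two partners; C5-S4 is 2.39 Å long (bond order 0.37), N3-C2 is 2.31 Å long (0.28). The next place to look is again at C5-S4 and N3-C2. 97% into that stretch the energy stands at -12.4 kcal/mol; C5-S4 is 1.91 Å long (bond order 0.90), N3-C2 is 1.63 Å long (0.85).

At 97% of that stretch the path is not yet at its end: the energy there lies 5.1 kcal/mol above the minimum at the product end of the path. The step has a -17.5 kcal/mol reaction energy in electronic energy between the minima at the two ends of the path at B3LYP-D3(BJ)/def2-SVP in the gas phase. For steps much like this one the more reliable ωB97M-V/def2-TZVP puts the reaction energy about 10 kcal/mol lower than B3LYP-D3(BJ)/def2-SVP does, which would make it about -28 kcal/mol for this step.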